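`C[CH2:1][OH:7].FC(F)[C:3](c1cccc(Cl)c1)=[O:2]`

On one side of the step, C1 of `C[CH2:1][OH:7]` carries a methyl group, a further hydrogen, the hydrogen H1 and the hydroxyl oxygen O7, and O7 carries H7. On the other side, the carbonyl carbon C3 of `[O:2]=[C:3](c1cccc(Cl)c1)C(F)F` is bonded to O2, to a difluoromethyl group and to a chlorophenyl ring. The reaction as drawn runs `C[CH2:1][OH:7].FC(F)[C:3](c1cccc(Cl)c1)=[O:2]>>C[CH:1]=[O:7].FC(F)[C@@H:3](c1cccc(Cl)c1)[OH:2]`.

The step drawn here, read from left to right, is an uncatalysed transfer of two hydrogens from an alcohol to a carbonyl group.

Two bonds break, H1-C1 and O7-H7, and two form, H1-C3 and H7-O2. In the same step C1-O7 rises to a double bond and C3-O2 drops to a single bond.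

The forecaster reasoned that a hydride passing between two carbons should be intrinsically costly with no metal or base to organise the charges, so the barrier should carry that cost. It thought that the difluoromethyl group would make C3 more receptive to the hydride, but that the cost would remain. It argued that the proton would be the lighter and easier event, so O7-H7 should change before H1-C3. Hydride leaving C1 should make O7 more acidic and O2 more basic. A mildly downhill step should place the transition state roughly midway between the two ends. Any asynchrony would give the path two recognisable stages around its single saddle point.

The path can now be followed in the calculation. Unless the sentence names something else, read every energy as electronic energy at B3LYP-D3(BJ)/def2-SVP in the gas phase and every barrier as measured from the complex of the two partners. By bond order is meant the Wiberg bond order in the IAO basis, by charge the IAO charge.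

Where does the transition state lie? The transition state lies at 48% of the stretch of the path in which the bonds change. The bonds to read there are H1-C3, H7-O2, H1-C1 and O7-H7. 48% of the way along the stretch of the path in which the bonds change, the electronic energy at B3LYP-D3(BJ)/def2-SVP in the gas phase lies 29.1 kcal/mol above the complex of the two partners; H1-C3 measures 1.33 Å (bond order 0.46), H7-O2 measures 1.22 Å (0.41), H1-C1 measures 1.35 Å (0.44), O7-H7 measures 1.17 Å (0.46).

How high is the climb? The calculation gives a 33.1 kcal/mol barrier in electronic energy above the complex of the two partners at ωB97M-V/def2-TZVP//B3LYP-D3(BJ)/def2-SVP in the gas phase. Beside it stands a 29.1 kcal/mol barrier in electronic energy above the complex of the two partners at B3LYP-D3(BJ)/def2-SVP in the gas phase. The blind forecast of 33.0 kcal/mol for the barrier in electronic energy above the complex of the two partners at B3LYP-D3(BJ)/def2-SVP in the gas phase lies 3.9 kcal/mol over the calculated value.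

On the position of the saddle point, the blind forecast that the transition state would be central holds: the four forming and breaking bonds have made 50% of their change in bond order at the transition state, on average: by that measure (under 40% early, over 60% late) it is central; where it lies on the way, in per cent of the stretch, is another measure. Bond by bond, H1-C3, H7-O2, H1-C1 and O7-H7 are about equally far along at the transition state.

Do O7-H7 and H1-C3 change one after the other? The blind forecast that O7-H7 would change before H1-C3 along the path stays open: the calculation does not settle it. For the path as a whole, the forecast that the path would run in two stages does not hold: along the path the bonds change in one stage.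

Attention then goes to H1-C1 and O7-H7, the two bonds that break. 73% of the way along the stretch of the path in which the bonds change, the electronic energy at B3LYP-D3(BJ)/def2-SVP in the gas phase lies 17.2 kcal/mol above the complex of the two partners; H1-C3 measures 1.11 Å (bond order 0.80), H7-O2 measures 0.99 Å (0.72), H1-C1 measures 1.67 Å (0.11), O7-H7 measures 1.52 Å (0.15). From the point at 73% of that stretch the energy has 19.5 kcal/mol yet to fall to the minimum at the product end of the path. The step has a reaction energy that comes to -2.3 kcal/mol in electronic energy between the minima at the two ends of the path at B3LYP-D3(BJ)/def2-SVP in the gas phase.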